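Let's start with the ring of atoms in which the bonds change, and for that we put the whole step on the board: `Cl[C:9]1=[CH:2][CH:7]=[CH:6]CC1.CC[C:4]#[C:3]C(=O)C(F)(F)F>>CC[C:4]1=[C:3](C(=O)C(F)(F)F)[C@:9]2(Cl)CC[C@H:6]1[CH:7]=[CH:2]2`. On the left we have a six-membered ring with chlorine on C9, a double bond between C9 and C2, another between C7 and C6, and a single bond joining C2 to C7. Beside it stands an alkyne: C3 and C4 are its triple-bonded carbons, with an ethyl group on C4 and a trifluoromethyl ketone on C3.

At the saddle point, six atoms form that ring: C9, C2, C7, C6, C4 and C3. Reading across the arrow, C9-C3 forms and C6-C4 forms, so the carbon with the chlorine meets the carbon with the ketone, and the carbon with the ethyl group meets C6. Inside the old ring, C9-C2 drops to a single bond, C7-C6 drops to a single bond, and C2-C7 rises to a double bond. C3-C4 starts as a triple bond and ends as a double bond, still carrying its ethyl group and its ketone. The two methylene carbons of the old ring carry no label, and on the right they stand as a bridge between C9 and C6.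

The step drawn here, read from left to right, is a Diels-Alder reaction with an alkyne as the dienophile.

Turning an acyl group about its bond to the alkyne carbon can give more than one saddle point, and this record holds one, so its barrier is not shown to be the lowest; a check of eight reactions of amide, aldehyde, trifluoromethyl ketone and diester alkynes (b3lyp-d3bj with def2-svp, up to five starts each) found two to four, the two lowest about the same in height on six, close on two.

We optimise the saddle point and the minima on both sides at B3LYP-D3(BJ)/def2-SVP, and every other level we meet is a single point on those geometries. That leaves us with open questions. How high is this saddle point at the level of its own geometry? What do the other levels give for it? And how far does each of them stand from the number we begin with?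

For what comes now, unless something else is named, an energy here is an electronic energy at B3LYP-D3(BJ)/def2-SVP in the gas phase and a barrier is counted from the separated molecules. The calculation finds a 6.9 kcal/mol barrier in electronic energy above the separated molecules at B3LYP-D3(BJ)/def2-SVP in the gas phase. The first single point on these structures yields a 19.7 kcal/mol barrier in electronic energy above the separated molecules at B3LYP/6-31G(d)//B3LYP-D3(BJ)/def2-SVP in the gas phase. The second brings a 15.7 kcal/mol barrier in electronic energy above the separated molecules at M06-2X/def2-TZVP//B3LYP-D3(BJ)/def2-SVP in the gas phase. The third gives a 5.9 kcal/mol barrier in electronic energy above the separated molecules at PBE0-D3(BJ)/def2-SVP//B3LYP-D3(BJ)/def2-SVP in the gas phase.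

Now the two ends of the path: how far apart do they lie? The optimised minima show a reaction energy that comes to -49.0 kcal/mol in electronic energy between the separate, relaxed molecules of the two sides at B3LYP-D3(BJ)/def2-SVP in the gas phase. On those same minima, the first single point returns a reaction energy that comes to -35.0 kcal/mol in electronic energy between the separate, relaxed molecules of the two sides at B3LYP/6-31G(d)//B3LYP-D3(BJ)/def2-SVP in the gas phase. The second returns a reaction energy that comes to -44.2 kcal/mol in electronic energy between the separate, relaxed molecules of the two sides at M06-2X/def2-TZVP//B3LYP-D3(BJ)/def2-SVP in the gas phase. The third returns a reaction energy that comes to -58.2 kcal/mol in electronic energy between the separate, relaxed molecules of the two sides at PBE0-D3(BJ)/def2-SVP//B3LYP-D3(BJ)/def2-SVP in the gas phase.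

Back at the saddle point, we take the same three single points in the same sequence and ask for the distance of each from our starting barrier. For the first, going from B3LYP-D3(BJ)/def2-SVP to B3LYP/6-31G(d)//B3LYP-D3(BJ)/def2-SVP, in electronic energy in the gas phase, raises the barrier, counted from the separated molecules, by 12.8 kcal/mol. For the second, going from B3LYP-D3(BJ)/def2-SVP to M06-2X/def2-TZVP//B3LYP-D3(BJ)/def2-SVP, in electronic energy in the gas phase, raises the barrier, counted from the separated molecules, by 8.8 kcal/mol. And for the third, going from B3LYP-D3(BJ)/def2-SVP to PBE0-D3(BJ)/def2-SVP//B3LYP-D3(BJ)/def2-SVP, in electronic energy in the gas phase, moves the barrier, counted from the separated molecules, by 1.0 kcal/mol: the two values count as about the same.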